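The bonds to be made and broken stand in `COC[C@@H:2]([CH:1]=[CH2:7])[O:3][C:5](C)=[CH2:9]>>COC/[CH:2]=[CH:1]/[CH2:7][CH2:9][C:5](C)=[O:3]`: C9-C7 forms and O3-C2 breaks. The step drawn here, read from left to right, is a Claisen-type [3,3]-sigmatropic rearrangement of an allyl vinyl or allyl aryl ether, sulfide or amine.

The reactant is an open-chain ether in which O3 links two carbon fragments. On one side stands C2, a stereocentre that bears one hydrogen, a methoxymethyl group and the vinyl group made up of C1 and C7. On the other side stands C5, which bears a methyl group and is doubly bonded to C9. Both C7 and C9 are terminal methylene carbons, and these two ends are the atoms that join. At the saddle point the six atoms C2, O3, C5, C9, C7 and C1 form a ring, in a chair.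

The product is an open-chain ketone with its carbonyl group at C5: C5-O3 rises to a double bond and C9-C5 drops to a single bond. C2-C1 rises to a double bond, drawn trans, and C1-C7 drops to a single bond. C2 now bears one hydrogen and the methoxymethyl group, and the new C9-C7 bond links the alkene to the ketone through two methylene carbons.

The two barriers are taken from the reactant at its lowest located minimum; one level serves throughout, B3LYP-D3(BJ)/def2-SVP in the gas phase, for geometries and harmonic frequencies too; in this class one molecule passes through the saddle point. A barrier with zero-point energy is the electronic barrier plus the change in the energy that vibrations retain at absolute zero. In electronic energy the barrier is 23.8 kcal/mol, with zero-point energy 22.8 kcal/mol: this step's correction comes to -1.0 kcal/mol. The class is counted over 2,211 steps: their median correction is -1.4 kcal/mol, and four in five of them fall between -1.8 kcal/mol and -0.9 kcal/mol; the step told here lies inside that range. With 1.4 kcal/mol taken off, the electronic barrier met the barrier with zero-point energy within 0.5 kcal/mol in at least four of five counted steps; the same serves for a further step of the class. Tried on this step: 23.8 kcal/mol with 1.4 kcal/mol taken off comes to 22.4 kcal/mol; the calculation gives 22.8 kcal/mol: 0.4 kcal/mol off, inside the margin.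

How often such an estimate holds was counted on some computed cases of the class; for further cases it may hold less often.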